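`C[C@:9]1([CH:6]=O)[CH:3]=[CH:2][CH:8]=[C:7]1C1CCC1`

The ring carbon C9 carries a methyl group and a formyl group, whose carbon is C6, and its ring neighbour C7 carries a cyclobutyl group: `C[C@:9]1([CH:6]=O)[CH:3]=[CH:2][CH:8]=[C:7]1C1CCC1>>C[C:9]1=[CH:3][CH:2]=[CH:8][C@@:7]1(C1CCC1)[CH:6]=O`. The step drawn here, read from left to right, is a [1,5]-sigmatropic shift of an acyl group around a cyclopentadiene ring. The five-membered ring of the reactant `C[C@:9]1([CH:6]=O)[CH:3]=[CH:2][CH:8]=[C:7]1C1CCC1` runs through C9, C3, C2, C8 and C7 and closes back onto C9. C9 is the one saturated ring carbon: it has four carbon neighbours and no hydrogen, and it is a stereocentre as drawn. The two ring double bonds are C2-C3 and C7-C8, joined through the single bond C8-C2. C3, C2 and C8 each bear one hydrogen, and C7 is a doubly bonded ring carbon with the cyclobutyl group as its one substituent. C6 bears one hydrogen and a doubly bonded oxygen, and both structures show these unchanged. The bond C6-C9 breaks and the new bond C6-C7 forms, so the formyl group passes from C9 to the neighbouring ring carbon C7. Within the ring, C9-C3 rises to a double bond and C8-C2 rises to a double bond. C7-C8 drops to a single bond, and C2-C3 drops to a single bond. The remaining bond of the ring is single on both sides, and the methyl group and the cyclobutyl ring have no bond that changes. The product `C[C:9]1=[CH:3][CH:2]=[CH:8][C@:7]1([CH:6]=O)C1CCC1`, an isomer of the reactant, has C7 as its saturated ring carbon and stereocentre, bearing the cyclobutyl and formyl groups, and C9 as a doubly bonded ring carbon bearing the methyl group. Gas phase, electronic energies, barriers from the reactant at its lowest located minimum; the geometries come from B3LYP-D3(BJ)/def2-SVP. Between B3LYP-D3(BJ)/def2-SVP and B3LYP-D3(BJ)/def2-TZVP this step's barrier moves by +0.4 kcal/mol: from 26.6 kcal/mol to 27.0 kcal/mol. Over 136 steps of the class, computed alike, that change has a median of +0.3 kcal/mol; its middle eight tenths run from -0.4 kcal/mol to +0.8 kcal/mol: this step lies inside that span. A small median move, +0.3 kcal/mol: what counts on a next step of this class computed alike is the allowance, 0.7 kcal/mol around the barrier at B3LYP-D3(BJ)/def2-SVP with the median added: it held in eight of ten or more of these steps. This step's own sum, 26.9 kcal/mol, misses its barrier at B3LYP-D3(BJ)/def2-TZVP by 0.1 kcal/mol: within the allowance; without the median added the miss is 0.4 kcal/mol; this step is itself among the 136 steps counted.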